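Which of the two new ring bonds forms first in `O=[C:2]=[C:7](Cl)Cl.CC(C)(C(=O)C(F)(F)F)[C:4]#[CH:1]>>CC(C)(C(=O)C(F)(F)F)[C:4]1=[CH:1][C:2](=O)[C:7]1(Cl)Cl`?

The step drawn here, read from left to right, is a [2+2] cycloaddition of a ketene with an alkyne to a cyclobutenone. Partner A is `O=[C:2]=[C:7](Cl)Cl`, which bears C2 and C7, and partner B is `[CH:1]#[C:4]C(C)(C)C(=O)C(F)(F)F`, which bears C1 and C4.

The structures come first. C2 carries the oxygen of partner A and is double-bonded to C7, and C7 carries two chlorine atoms. C1 is the end of the triple bond of partner B and carries a hydrogen. C4 carries a quaternary carbon, which holds two methyl groups and a carbonyl group with a trifluoromethyl group on it. C7-C4 forms, and C2-C1 forms. C7-C2 drops to a single bond. C1-C4 is triple in partner B and double in the product. The drawn product holds a four-membered ring. The oxygen stays on C2, the chlorine atoms stay on C7, and the side chain stays on C4. The drawing leaves three things open. Do C7-C4 and C2-C1 grow in step, or does one run ahead? Which partner gives up electrons on the way? What does the step cost, and where does it end?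

Take the transition state. The optimised structure has 2.84 Å for C7-C4 and 1.81 Å for C2-C1 at the transition state. The finished ring has C7-C4 measuring 1.52 Å at the product end of the path and C2-C1 measuring 1.49 Å. How far has each bond come? By bond order is meant the Wiberg bond order in the IAO basis, by charge the IAO charge, at B3LYP-D3(BJ)/def2-SVP. C7-C4 stands at 9% of its change in bond order at the transition state, while C2-C1 stands at 46% of its change in bond order. The bond order of C7-C4 at the transition state, 0.09, is smaller than that of C2-C1, 0.48. As for the sequence, along the path C7-C4 lags behind C2-C1, and the path runs in two stages through a single transition state, with no minimum between them. Inside the partners, the transition state has C7-C2 with a bond order of 1.46 at the transition state and C1-C4 with a bond order of 2.36. Where does the saddle point lie between the two ends? The two forming bonds have made 28% of their change in bond order on average, and the saddle point is early.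

Electrons next. In the calculation, partner B has given up 0.28 e of charge at the transition state, and partner A has taken up 0.28 e of charge at the transition state.

Now the energies. Energies are given in electronic energy at PBE0-D3(BJ)/def2-SVP//B3LYP-D3(BJ)/def2-SVP in the gas phase and a barrier is counted from the complex of the two partners, unless something else is named. What does it cost to bend each partner into shape? The electronic distortion energy of partner A at B3LYP-D3(BJ)/def2-SVP in the gas phase, 23.6 kcal/mol, is larger than that of partner B, 5.1 kcal/mol. Against this cost stands an electronic interaction energy of -20.4 kcal/mol between the two distorted partners at the transition state at B3LYP-D3(BJ)/def2-SVP in the gas phase. How high is the step? The calculation gives a barrier of 12.6 kcal/mol at PBE0-D3(BJ)/def2-SVP//B3LYP-D3(BJ)/def2-SVP in the gas phase, in electronic energy, above the complex of the two partners. And where does it end? The path closes with a -62.9 kcal/mol reaction energy at PBE0-D3(BJ)/def2-SVP//B3LYP-D3(BJ)/def2-SVP in the gas phase, in electronic energy, between the minima at the two ends of the path. With the geometries unchanged, a better level, ωB97M-V/def2-TZVP, gives this step a reaction energy of -51.9 kcal/mol. ωB97M-V/def2-TZVP also gives this step a barrier of 19.6 kcal/mol, though it may overshoot there.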